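The phenyl member: `c1ccc(-c2cn[c:9]([N:2]=[N+:1]=[N-:3])[n:7]c2)cc1>>c1ccc(-c2cn[c:9]3[n:2][n:1][n:3][n:7]3c2)cc1`. The acetyl member: `CC(=O)c1cn[c:9]([N:2]=[N+:1]=[N-:3])[n:7]c1>>CC(=O)c1cn[c:9]2[n:2][n:1][n:3][n:7]2c1`.

The two reactions shown share their class: either one, taken from left to right as drawn, is an azide-tetrazole ring closure.

Both the phenyl member and the acetyl member start from a pyrimidine ring with an azide group on C9, the ring carbon next to the ring nitrogen N7. On each left-hand side the azide is an open chain: C9 carries N2, N2 is bonded to the central N1, and N1 is bonded to the terminal N3, with a formal positive charge on N1 and a formal negative charge on N3. On each right-hand side the chain is closed: N3 is bonded to N7, and the five atoms C9, N2, N1, N3 and N7 make up a tetrazole ring, fused to the six-membered ring along the C9-N7 bond. N7-N3 is the one new bond, the drawing shows no bond gone, and the two formal charges are absent from the right-hand side. C9-N2, a single bond on the left-hand side, gains double-bond character, and N1-N2, a double bond on that side, loses double-bond character. N1-N3, a double bond in the open chain, becomes a ring bond of the tetrazole. The one changed group is the substituent on the ring carbon opposite C9: a phenyl ring in the phenyl member, an acetyl group in the acetyl member. That ring carbon is two bonds from N7 and three from C9 on either side of each reaction, which places the group away from every atom whose bonds change.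

The reaction energies compared are electronic ones, for the gas phase; right-hand side less left-hand side, taken between the reactant and the product, each at its lowest located minimum: that is either member's reaction energy; lower means more negative or less positive, and a lower member is named only where the two differ by more than 1.0 kcal/mol; the four numbers rest on the structures optimised at B3LYP-D3(BJ)/def2-SVP. The phenyl member has a reaction energy of 6.1 kcal/mol at B3LYP-D3(BJ)/def2-SVP, the acetyl member one of 7.0 kcal/mol; the two differ by 0.9 kcal/mol: too close to call. The reaction energies at B3LYP-D3(BJ)/def2-TZVP are 6.0 kcal/mol (the phenyl member) and 7.2 kcal/mol (the acetyl member); the difference comes to 1.2 kcal/mol, and the lower value belongs to the phenyl member. The difference, the acetyl member's reaction energy less the phenyl member's, is itself a reaction energy: that of a formal exchange, the acetyl member's reaction run forwards and the phenyl member's run backwards. The step from B3LYP-D3(BJ)/def2-SVP to B3LYP-D3(BJ)/def2-TZVP changes the reaction energy of the phenyl member by -0.1 kcal/mol and that of the acetyl member by +0.2 kcal/mol; with its sign, the difference is +0.9 kcal/mol before and +1.2 kcal/mol after the change, 0.3 kcal/mol apart. For 447 counted pairs from 391 reactions of the class, this change of level shifts a reaction energy by 0.1 kcal/mol and the difference within a pair by 0.1 kcal/mol, median sizes; in eight pairs out of ten the difference changes by at most 0.3 kcal/mol; for the 162 pairs that can be ranked at B3LYP-D3(BJ)/def2-SVP, the ranking at B3LYP-D3(BJ)/def2-TZVP is the same in 153, reversed in none and too close to call in 9; this pair was itself counted for the class. Given a further pair from this class, no correction is applied: the difference at B3LYP-D3(BJ)/def2-SVP is taken over at B3LYP-D3(BJ)/def2-TZVP, and eight times out of ten that misses by 0.3 kcal/mol or less; the ranking is kept in 153 of 162 ranked pairs; here the difference is no steadier than a single reaction energy, whose median shift is 0.1 kcal/mol against 0.1 kcal/mol; the counts compare one setting with the other and give no verdict on either level. The rule, applied to this pair, misses by 0.3 kcal/mol, within the 0.3 kcal/mol allowed; and a ranking is possible at B3LYP-D3(BJ)/def2-TZVP (the phenyl member lower) but not at B3LYP-D3(BJ)/def2-SVP.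

How often such an estimate holds was counted on some computed cases of the class; for further cases it may hold less often.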